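I begin with the drawing: `c1ccc(cc1)CN1CCc2c(C1)sc(c2C#N)NC(=O)c1ccc(cc1)-[c:2]1[n:10][n:9][c:5](C)[n:11][n:3]1.[CH2:1]=[CH:7]OC>>N(C(=O)c1ccc(cc1)[C@@:2]12[CH2:1][C@@H:7](OC)[C@:5]([N:11]=[N:3]2)([N:9]=[N:10]1)C)c1c(C#N)c2CCN(Cc3ccccc3)Cc2s1`. The forecaster was given the structures, the bonds that change, the method and what was asked, and no number. The forecaster thought of the ring as a partner poor in electrons, meeting an alkene rich in them. This is a cycloaddition of an alkene to a tetrazine, as far as the bicycle that still holds nitrogen.

I read the structures now. The tetrazine ring of the substrate has six atoms, four of them nitrogen. C2 carries the aryl ring, and C5 carries the methyl group. C1 is the methylene carbon of the methyl vinyl ether, and C7 bears the methoxy group. Two bonds form: C2-C1 and C5-C7. N11-N3 and N10-N9 each rise to a double bond in the product. C1-C7 drops to a single bond. That is the drawing, and I commit to it.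

Now the forecast, one step at a time. The forecaster expected both new bonds to form at one transition state. It expected them to form unevenly. It reasoned that the methoxy group would make C1 the nucleophilic carbon. It reasoned that the amide on the aryl ring would make C2 somewhat more electrophilic than C5. It thought that the methyl group on C5 would donate only weakly. It concluded that pairing C1 with C2 would suit the polarity of both partners. It expected C2-C1 to be well formed at the saddle point. It expected C5-C7 to be clearly longer. It pictured a partly zwitterionic transition state with positive charge on C7. It thought that the oxygen would stabilise that charge.

The forecaster turned next to the height of the barrier. It judged this tetrazine to be only moderately activated. It reasoned that the methyl and aryl groups would both lessen the reactivity of the ring. It thought that some aryl conjugation would be lost as C2 pyramidalised. It expected the enol ether to be a good donor. It expected dispersion contact between the partners to help as well, and it counted the aryl ring in that contact. It guessed a figure for the barrier and a length for each new bond.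

I turn to the calculation, and I want the energy. Energies are gas-phase electronic energy, measured from the separate molecules. The neural network potential OrbMol v2 provided both energies and geometries. The potential was built to copy ωB97M-V/def2-TZVPD. A small network taught on related steps at the potential's target DFT level corrected both geometries and energies. The computation shows a barrier of 15.1 kcal/mol. The blind guess of 10.0 kcal/mol for the barrier lies 5.1 kcal/mol under the calculated value. For the whole step I note an energy change of -17.0 kcal/mol between the isolated, relaxed molecules of both sides. A single initial conformer stands behind the barrier.

Next I want the bonds. GFN2-xTB gave charges and Wiberg bond orders. I go round the ring, one carbon at a time. Around C2 I read an N3-C2 bond order of 1.17 at the saddle point and a C2-N10 bond order of 1.19. Around C5 I read a C5-N11 bond order of 1.24 and a C5-N9 bond order of 1.25. The two nitrogen pairs show an N11-N3 bond order of 1.56 and an N10-N9 bond order of 1.54. The alkene carbons have a C1-C7 bond order of 1.43.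

Now I need a yardstick for the new bonds. The product has C2-C1 of length 1.55 Å in the path's last minimum and C5-C7 measuring 1.56 Å at the product end of the path.

I take the new bonds at the saddle point one by one. The computation finds a C2-C1 bond order of 0.41 at the saddle point, with C2-C1 measuring 1.99 Å in the transition structure. The guess of 2.08 Å for C2-C1 is 0.09 Å longer than the calculated value. The other new bond shows a C5-C7 bond order of 0.25, with C5-C7 of length 2.21 Å at the saddle point. The guess of 2.50 Å for C5-C7 is 0.29 Å longer than the calculated value.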